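The forecaster could see the structures and the bonds that change, along with the level and the medium. It could see no number of the calculation.

The step as drawn is `C[N+:1](=[CH2:4])[N-:7]C(=O)c1ccccc1.FC[C:9]#[CH:3]>>C[N:1]1[CH2:4][C:9](CF)=[CH:3][N:7]1C(=O)c1ccccc1`. The step drawn here, read from left to right, is a 1,3-dipolar cycloaddition of an azomethine imine to an alkyne. Partner A is `[CH2:4]=[N+:1](C)[N-:7]C(=O)c1ccccc1`, which bears N1, C4 and N7, and partner B is `[CH:3]#[C:9]CF`, which bears C3 and C9.

What do the drawings themselves show? In partner A the methylene end C4 is doubly bonded to N1, which also carries a methyl group. N7 stands on N1, bears the formal negative charge and carries the benzoyl group. In partner B the triple bond joins the terminal C3 to C9, and C9 carries the fluoromethyl group. Two bonds form, C4-C9 and N7-C3. C4-N1 drops to a single bond, and C9-C3 drops to a double bond. The product, `CN1CC(CF)=CN1C(=O)c1ccccc1`, is a five-membered ring with its two nitrogens side by side.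

What lengths should the forming bonds have at the transition state? The forecaster reasoned that N7 was the nucleophilic end of partner A and C4 its electrophilic end. It thought that the benzoyl group would blunt N7 somewhat. The forecaster argued that the fluoromethyl group polarized the triple bond and made the terminal carbon C3 the better acceptor. It expected N7-C3 to be the shorter of the two forming bonds and C4-C9 the longer.

How high should the barrier be? The forecaster reasoned that the benzoyl group lowered the donor ability of partner A. It judged partner B essentially unactivated. It assumed that the entropic penalty of bringing two molecules together in the gas phase would come on top. The forecaster expected a barrier above that of partner A paired with an electron-poor alkyne.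

What should the transition state look like as a whole? The forecaster judged the step strongly exergonic. It concluded that the transition state would be central.

So how high is the barrier in the calculation? Unless the sentence names something else, read every energy as free energy (harmonic, 1 atm) at ωB97M-V/def2-TZVP on geometries from B3LYP-D3(BJ)/def2-SVP in the gas phase and every barrier as measured from the separated molecules. In the calculation, the barrier in free energy (harmonic, 1 atm) above the separated molecules in the gas phase, always with the saddle point and the minima on both sides as optimised at B3LYP-D3(BJ)/def2-SVP, comes to 16.1 kcal/mol at B3LYP-D3(BJ)/def2-SVP, 23.5 kcal/mol at B3LYP/6-31G(d), 21.3 kcal/mol at M06-2X/def2-TZVP, 14.9 kcal/mol at PBE0-D3(BJ)/def2-SVP and 20.3 kcal/mol at ωB97M-V/def2-TZVP. The blind forecast of 28.0 kcal/mol for the barrier in free energy (harmonic, 1 atm) above the separated molecules at ωB97M-V/def2-TZVP//B3LYP-D3(BJ)/def2-SVP in the gas phase came out 7.7 kcal/mol too high.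

Where does the step end in energy? The calculation arrives at a reaction energy that comes to -45.6 kcal/mol in free energy (harmonic, 1 atm) between the separate, relaxed molecules of the two sides at ωB97M-V/def2-TZVP//B3LYP-D3(BJ)/def2-SVP in the gas phase.

What does the saddle point look like? It has a single imaginary frequency of 363i cm-1. Of the stretching of the two forming bonds in the imaginary mode, C4-C9 makes up 70%, and of the stretching of the two forming bonds in the imaginary mode, N7-C3 makes up 30%. The optimised structure has C4-C9 measuring 2.21 Å at the transition state. The forecast of 2.30 Å for C4-C9 came out 0.09 Å too long, which counts as a hit. On the nitrogen side comes N7-C3 measuring 2.31 Å. The forecast of 2.15 Å for N7-C3 came out 0.16 Å too short. The guess that N7-C3 would be the shorter of the two forming bonds at the transition state does not hold. The path ends with C4-C9 measuring 1.51 Å at the product end of the path and N7-C3 measuring 1.40 Å.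

What has passed between the two molecules by the saddle point? By bond order is meant the Wiberg bond order in the IAO basis, by charge the IAO charge, at B3LYP-D3(BJ)/def2-SVP. In the calculation, partner A has given up 0.07 e of charge at the transition state, and partner B has taken up 0.07 e of charge at the transition state. Which pair of frontier orbitals stands closer in energy? For the separate molecules, the gap from the HOMO of partner A to the LUMO of partner B at B3LYP-D3(BJ)/def2-SVP, 6.4 eV, is larger than the gap from the HOMO of partner B to the LUMO of partner A at B3LYP-D3(BJ)/def2-SVP, 6.0 eV.

How much of the bonding change has happened at the saddle point? The forming bonds carry a bond order of 0.31 for C4-C9 at the transition state and a bond order of 0.25 for N7-C3. The bonds already present in the reactants carry a bond order of 1.41 for C4-N1 and a bond order of 2.51 for C9-C3. The calculation also reports a synchronicity of 0.83 at the transition state. C4-C9 has made 31% of its change in bond order at the transition state, and N7-C3 has made 22% of its change in bond order. The two forming bonds have made 26% of their change in bond order on average. The blind forecast that the transition state would be central does not hold: this is an early transition state.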